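The bonds to be made and changed in `C/[N:2]=[N+:9](\C)[N-:1]c1ccc(Br)cc1.C[C:3]#[CH:4]>>C[N:2]1[N:9](C)[N:1](c2ccc(Br)cc2)[CH:4]=[C:3]1C` lie between the nitrogen chain N2, N9, N1 of one molecule and the carbon pair C3, C4 of the other. As drawn, from left to right, this step is a 1,3-dipolar cycloaddition of an azimine to an alkyne. The azimine `C/[N:2]=[N+:9](\C)[N-:1]c1ccc(Br)cc1` is an open chain of three nitrogen atoms. N2, at one end, carries a methyl group and is doubly bonded to N9. N9, the centre of the chain, carries a second methyl group and the formal positive charge. N1, at the other end, is singly bonded to N9 and carries the formal negative charge and a phenyl ring with a bromine atom para to N1. The two formal charges cancel, and the chain is neutral overall. The alkyne `C[C:3]#[CH:4]` is propyne, with the triple bond C3-C4, a methyl group on C3 and a hydrogen atom on C4. Two new bonds join the molecules. N2-C3 forms between the methyl-bearing end of the nitrogen chain and the methyl-bearing carbon of the alkyne. N1-C4 forms between the aryl-bearing end of the chain and the alkyne carbon that carries hydrogen. In the same step, C3-C4 drops to a double bond and N2-N9 drops to a single bond. The methyl groups, the hydrogen atom on C4 and the bromophenyl ring stay on the atoms that carry them in the reactants. The product `C[C:3]1=[CH:4][N:1](c2ccc(Br)cc2)[N:9](C)[N:2]1C` is a neutral five-membered ring of three nitrogen atoms and two carbon atoms, closed through the new links from N2 to C3 and from N1 to C4, with formal charges on none of its atoms. In this class two molecules meet at the saddle point; level, geometries and harmonic frequencies: B3LYP-D3(BJ)/def2-SVP, gas phase; both barriers count from the separated molecules. Zero-point energy is what a molecule's vibrations keep at absolute zero; a barrier takes in its change from starting point to saddle point. A correction of +1.1 kcal/mol leads from 14.8 kcal/mol in electronic energy to 15.9 kcal/mol with zero-point energy. 338 reactions of the class are counted: their median correction is +1.0 kcal/mol, and four of five run from +0.7 kcal/mol to +1.3 kcal/mol. What to try on a further reaction of the class: add 1.0 kcal/mol, allow a margin of 0.3 kcal/mol; at least four cases in five stayed inside that. 14.8 kcal/mol plus 1.0 kcal/mol makes 15.8 kcal/mol; computed: 15.9 kcal/mol; the gap, 0.1 kcal/mol, lies inside the margin.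

How often such an estimate holds was counted on some computed cases of the class; for further cases it may hold less often.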